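`CCC(=O)c1ccc([C:5]#[N+:7][S-:3])cc1.[CH:1]#[CH:2]`

The bonds to settle are C5-C1, S3-C2, C5-N7 and C1-C2, in the step `CCC(=O)c1ccc([C:5]#[N+:7][S-:3])cc1.[CH:1]#[CH:2]>>CCC(=O)c1ccc(-[c:5]2[n:7][s:3][cH:2][cH:1]2)cc1`.

The step drawn here, read from left to right, is a 1,3-dipolar cycloaddition of a nitrile sulfide to an alkyne.

What is the molecule on the left that holds C5? It is `CCC(=O)c1ccc([C:5]#[N+:7][S-:3])cc1`, a benzene ring with two groups para to each other. One is a propanoyl group, whose carbonyl carbon is bonded to the ring and to an ethyl group. The other is the nitrile sulfide unit, a linear-drawn chain of C5, N7 and S3.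

What sits at the reacting atoms of that unit? C5 is bonded to a ring carbon and, by a triple bond, to N7. N7 carries a formal positive charge. S3 carries a formal negative charge and is bonded to N7 alone.

And its partner? It is ethyne, `[CH:1]#[CH:2]`, the smallest alkyne. C1 and C2 are joined by a triple bond, and each bears one hydrogen.

What stands on the right? The product is `CCC(=O)c1ccc(-[c:5]2[cH:1][cH:2][s:3][n:7]2)cc1`, an isothiazole with the para-substituted benzene ring on it. This is a five-membered ring of one sulfur, one nitrogen and three carbons, and it carries no formal charge. Going round it, C5 is bonded to N7 and C1, N7 to S3, S3 to C2, and C2 to C1.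

Which bonds are new, and which are gone? C5-C1 forms and S3-C2 forms. No bond between two atoms is gone. C5-N7 and C1-C2 are each triple on the left, and each is a double bond in the alternating drawing of the new ring.

One set of geometries, optimised at B3LYP-D3(BJ)/def2-SVP, serves both levels; all energies are electronic energies in the gas phase; each reaction energy is taken between the separate, relaxed molecules of the two sides.

For this step the calculation gives a reaction energy of -83.1 kcal/mol at B3LYP-D3(BJ)/def2-SVP and of -89.4 kcal/mol at ωB97M-V/def2-TZVP, a shift of -6.3 kcal/mol.

For this class (396 counted steps), the same change of level shifts the reaction energy by -6.5 kcal/mol in the median, by -8.3 kcal/mol to -4.7 kcal/mol in eight of ten; this step, one of those counted, lies inside that span.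

With a further step of this class in hand, the reaction energy at ωB97M-V/def2-TZVP is estimated as the one at B3LYP-D3(BJ)/def2-SVP less 6.5 kcal/mol, give or take 1.8 kcal/mol, that span's farthest reach from its median; such a margin covers the move from one level to the other and says nothing of the error left at the second.

For this step the rule yields -83.1 kcal/mol less 6.5 kcal/mol, that is -89.6 kcal/mol, against -89.4 kcal/mol at ωB97M-V/def2-TZVP; the difference, 0.2 kcal/mol, is inside the margin.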